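`c1(c(OC[CH:6]=[CH2:2])[c:1]c2CCc3cc(O)ccc3Oc2c1O)OC`

Student: Can you take me through how this aryl radical closes its ring?

Tutor: How close do C2 and C1 come at the saddle point, and what does reaching it cost? Begin with the reaction as drawn: `c1(c(OC[CH:6]=[CH2:2])[c:1]c2CCc3cc(O)ccc3Oc2c1O)OC>>c1(ccc2c(CCc3[c:1]4[CH2:2][CH:6]COc4c(c(O)c3O2)OC)c1)O`. The step is a closure of a six-membered ring by an aryl radical on an allyl group.

Now read the structures. C1 is a carbon of the benzene ring that bears the methoxy and hydroxyl groups, and it carries no hydrogen: it is the radical centre. One ring neighbour of C1 holds the ether oxygen of the allyl group, and the other holds a methylene of the two-carbon bridge. From that oxygen the chain runs through a methylene to C6, which is double-bonded to the terminal C2. On the right, C2-C1 forms, C2-C6 falls to a single bond, and C6 is the radical carbon as drawn.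

Two geometric questions come up. How far apart are the atoms of the new bond at the saddle point, and how much has the double bond stretched there?

The optimised saddle point shows C2-C1 measuring 2.35 Å in the transition structure; beside it stands a C2-C1 distance of 1.51 Å in the path's last minimum. The neighbouring bond appears as a C2-C6 distance of 1.32 Å at the reactant end of the path, a C2-C6 distance of 1.34 Å in the transition state and a C2-C6 distance of 1.48 Å in the path's last minimum.

What about the energy? Note that values are gas-phase free energy (298 K, 1 atm, low modes treated after Grimme), counted from the reactant-side minimum. Both energies and geometries were computed with the neural network potential OrbMol v2.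

For this ring closure the computation finds a 7.0 kcal/mol barrier. And where does the step finish? The closure comes out with a reaction energy that comes to -37.1 kcal/mol between the two end minima. The barrier is that of a single initial conformer. The potential was trained to match ωB97M-V/def2-TZVPD.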